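What could the forecaster see, and what could it not see? It saw the step as drawn, with labels on its reacting atoms: `C[CH:1](C)[S:3][S@:8](C1CC1)=[O:7]>>C[C:1](C)=[S:3].C1CC1[S:8][OH:7]`. It saw the bonds that change as well. It saw no energy, no length and no bond order from any calculation.

As drawn, from left to right, this step is a syn elimination of a thiosulfinate over five centres, giving a thiocarbonyl compound and a sulfenic acid.

Start with the drawing itself. C1 carries two methyl groups, H1 and S3. S3 is joined to S8, and S8 carries the cyclopropyl ring and O7. H1-O7 forms, while H1-C1 and S3-S8 break. C1-S3 rises to a double bond, and S8-O7 drops to a single bond. All of that can be read off the structures. What the drawing leaves open is the height of the barrier, the lengths of the two bonds to H1 and the look of the transition state.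

The forecaster reasoned that the long, soft sulfur-sulfur bond should cost little to stretch. It thought that the tertiary C1 should have a somewhat weakened carbon-hydrogen bond. It judged that the cyclopropyl group on S8 would be a spectator. The forecaster expected these features to ease the barrier. The forecaster reasoned that a cyclic transfer over five centres should be close to synchronous. It pictured H1 roughly midway between carbon and oxygen. It inferred a stretched length for H1-C1 and a length for H1-O7 from that picture. The forecaster concluded that the transition state should stand centrally along the path.

Each of those claims needs a number of its own, and the energy comes before the rest. How high is the climb? The level is B3LYP-D3(BJ)/def2-TZVP//B3LYP-D3(BJ)/def2-SVP in the gas phase, the energies are given in electronic energy and a barrier is counted from the minimum at the reactant end of the path, unless something else is named. For this step the calculation gives a barrier of 26.1 kcal/mol in electronic energy above the minimum at the reactant end of the path at B3LYP-D3(BJ)/def2-TZVP//B3LYP-D3(BJ)/def2-SVP in the gas phase. The blind forecast of 27.0 kcal/mol for the barrier in electronic energy above the minimum at the reactant end of the path at B3LYP-D3(BJ)/def2-TZVP//B3LYP-D3(BJ)/def2-SVP in the gas phase proved 0.9 kcal/mol too high, which counts as a hit. And what of the step as a whole? It carries a 10.1 kcal/mol reaction energy in electronic energy between the minima at the two ends of the path at B3LYP-D3(BJ)/def2-TZVP//B3LYP-D3(BJ)/def2-SVP in the gas phase.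

The next question is where the hydrogen stands between its two partners. On the carbon side, the optimised structures have an H1-C1 distance of 1.11 Å at the reactant end of the path and then an H1-C1 distance of 1.37 Å at the transition state. The forecast of 1.38 Å for H1-C1 proved 0.01 Å too long, which counts as a hit. The oxygen side has to be read backward along the path, with an H1-O7 distance of 0.98 Å at the product end of the path and then an H1-O7 distance of 1.22 Å at the transition state. The forecast of 1.27 Å for H1-O7 proved 0.05 Å too long, which counts as a hit.

That leaves the sulfur-sulfur bond, which the hydrogen distances say nothing about. Here the computed path has an S3-S8 distance of 2.22 Å at the reactant end of the path and then an S3-S8 distance of 2.62 Å at the transition state. What shape do the reacting atoms take? H1, C1, S3, S8 and O7 form a ring of five atoms, with an angle H1-C1-S3-S8 of 1° at the transition state.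

A second measure comes next. Charges are IAO charges and bond orders are Wiberg bond orders in the IAO basis, at B3LYP-D3(BJ)/def2-SVP. The structure at the saddle point has a bond order of 0.46 for H1-O7 at the transition state, a bond order of 0.42 for H1-C1 and a bond order of 0.39 for S3-S8. The two bonds that change their order in the drawing stand at a bond order of 1.34 for C1-S3 and a bond order of 1.09 for S8-O7.

Where does the charge sit along the way? The sulfur bearing the oxygen has 0.96 e on S8 at the reactant end of the path and then 0.68 e on S8 at the transition state. The oxygen has -0.81 e on O7 at the reactant end of the path and then -0.65 e on O7 at the transition state. The travelling hydrogen has 0.15 e on H1 at the reactant end of the path and then 0.24 e on H1 at the transition state.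

Is there any resting point on the way across? The path has a single stage. How far, then, has each bond travelled? H1-O7 has covered 57% of the way to its product bond order at the transition state, and H1-C1 has covered 54% of the way to its product bond order. S3-S8 has covered 49% of the way to its product bond order. At the transition state, H1-O7 and H1-C1 are about equally far along, and along the path H1-O7 and H1-C1 change together. On average the three forming and breaking bonds stand at 53% of their change in bond order at the transition state, and the blind forecast that the transition state would be central holds: this is a central transition state.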